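What could be seen before any calculation? Only the two drawn molecules, the product, and the bonds that must change; lengths and energies were hidden. Partner A is `C[CH:2]=O`, which bears C2 and H2, and partner B is `N/[CH:1]=[N:4]\N`, which bears C1 and N4. As drawn, C2-C1 forms, H2-N4 forms and C2-H2 breaks, while the carbonyl group of partner A stays as it is. The four reacting atoms close a ring of four atoms at the transition state.

From this the forecaster reasoned toward a barrier. It reasoned that a hydrogen bridging two atoms in so tight a ring would have poor orbital overlap, and that the barrier should therefore be high. The forecaster thought that two features would soften it. The aldehydic bond to hydrogen was thought to be comparatively weak. The two nitrogen substituents on C1 were expected to make that carbon nucleophilic toward C2 (a mistake, since any such character would come from the amino group on N4, not from the nitrogens bonded to C1) and to make N4 basic enough to draw the hydrogen over. On geometry, the forecaster pictured the hydrogen roughly midway between its old and its new partner. It reasoned that carbon-carbon bonding would trail the hydrogen motion, and that the new carbon-carbon contact should still be long at the saddle point. With one change midway and the other partly made, the forecaster judged that the transition state would be central.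

What has to be known to test this? To begin with, where the carbon atoms stand. The optimised saddle point has a C2-C1 distance of 1.58 Å at the transition state, beside a C2-C1 distance of 1.55 Å at the product end of the path. The blind forecast of 2.10 Å for C2-C1 at the transition state is 0.52 Å longer than the calculated value.

How stretched is the bond that gives up the hydrogen? The same structure shows a C2-H2 distance of 1.27 Å, set against a C2-H2 distance of 1.12 Å at the reactant end of the path. On this length, the blind forecast of 1.35 Å for C2-H2 at the transition state is 0.08 Å longer than the calculated value and counts as a hit. The hydrogen's new contact is found with an H2-N4 distance of 1.59 Å.

Lengths alone do not tell how far each bond has changed, and a measure is needed for that: bond orders are Wiberg bond orders in the IAO basis and charges are IAO charges, at B3LYP-D3(BJ)/def2-SVP. By that measure C2-C1 has made 93% of its change in bond order at the transition state, whereas C2-H2 has made 36% of its change in bond order. For the third bond, H2-N4 has made 31% of its change in bond order. The guess that carbon-carbon bonding would trail the hydrogen motion does not hold: by this measure it leads. What then moves at the top of the path? The saddle point carries a single imaginary frequency of 808i cm-1, and of the stretching of the three forming and breaking bonds in the imaginary mode, H2-N4 makes up 73%. How do the three bonds average out? In the calculation, the three forming and breaking bonds have made 53% of their change in bond order on average at the transition state. As to the place of the saddle point along the path, the blind forecast that the transition state would be central holds: the transition state is central.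

The height remains, and a convention has to be fixed for it: barriers are counted from the separated molecules; unless something else is named they are given in electronic energy, in the gas phase, at ωB97M-V/def2-TZVP//B3LYP-D3(BJ)/def2-SVP. How much does the answer depend on the functional? The geometry level itself yields a 44.7 kcal/mol barrier in electronic energy above the separated molecules at B3LYP-D3(BJ)/def2-SVP in the gas phase. A second functional returns a 54.7 kcal/mol barrier in electronic energy above the separated molecules at M06-2X/def2-TZVP//B3LYP-D3(BJ)/def2-SVP in the gas phase. The reference value is a 53.6 kcal/mol barrier in electronic energy above the separated molecules at ωB97M-V/def2-TZVP//B3LYP-D3(BJ)/def2-SVP in the gas phase. The blind forecast of 38.0 kcal/mol for the barrier in electronic energy above the separated molecules at ωB97M-V/def2-TZVP//B3LYP-D3(BJ)/def2-SVP in the gas phase lies 15.6 kcal/mol under the calculated value.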